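The forecaster thought at once of a ring: a carbonyl oxygen reaching back for a hydrogen on the far carbon of the ethyl group. I start from the same drawing, `[CH3:5][CH2:9][O:7][CH:3]=[O:2]`. I read it slowly. C5 carries H5. C5 is joined to C9, C9 to O7, O7 to C3, and C3 bears the carbonyl oxygen O2. The products are `[CH2:5]=[CH2:9]` and `[O:7]=[CH:3][OH:2]`. So I can name what has to happen. H5-O2 forms. H5-C5 breaks. C9-O7 breaks. C5-C9 and C3-O7 rise to double bonds, and C3-O2 drops to a single bond. I count the reacting atoms round: H5, C5, C9, O7, C3, O2. Six atoms, one ring.

Now the forecaster's reasoning, before I look at anything else. The forecaster reasoned that the change would be spread over the whole ring in one concerted event. It reasoned that the small formyl group should give no extra help to the departing acid or to the growing alkene. It expected no help either from the plain ethyl group, since C5 and C9 carry no substituent that could steady a positive charge building at C9. The barrier should therefore sit at the upper end for this kind of elimination. The forecaster assumed that the free-energy barrier would stay close to the enthalpic one, because the ring arrangement should already lie within a single molecule. For the geometry, the forecaster pictured the carbon-oxygen bond as clearly stretched but incompletely cleaved. It expected the carbon-hydrogen bond to be lengthened, with the hydrogen about midway in its transfer. From those two pictures the forecaster concluded that the saddle point should lie midway between the two sides.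

I commit to the geometry as my opening question. How far has H5 left C5? The optimised structures have an H5-C5 distance of 1.10 Å at the reactant end of the path and an H5-C5 distance of 1.34 Å at the transition state. On that length, the forecast of 1.35 Å for H5-C5 was 0.01 Å too long, which counts as a hit.

Next bond. I ask the same of the carbon-oxygen bond, and the calculation shows a C9-O7 distance of 1.44 Å at the reactant end of the path and a C9-O7 distance of 2.00 Å at the transition state. The forecast of 1.95 Å for C9-O7 was 0.05 Å too short, which counts as a hit.

I also want the ring's look. The saddle point has an angle H5-C5-C9-O7 of 2° at the transition state, and it carries a single imaginary frequency of 1493i cm-1.

Now the height. I fix the convention: barriers are counted from the reactant at its lowest located minimum; unless something else is named they are given in free energy (low modes after Grimme, 1 atm), in the gas phase, at ωB97M-V/def2-TZVP//B3LYP-D3(BJ)/def2-SVP. The climb from `CCOC=O` is a barrier in free energy (low modes after Grimme, 1 atm) above the reactant at its lowest located minimum at ωB97M-V/def2-TZVP//B3LYP-D3(BJ)/def2-SVP in the gas phase that comes to 48.4 kcal/mol. Set against this number, the blind forecast of 48.0 kcal/mol for the barrier in free energy (low modes after Grimme, 1 atm) above the reactant at its lowest located minimum at ωB97M-V/def2-TZVP//B3LYP-D3(BJ)/def2-SVP in the gas phase was 0.4 kcal/mol too low, which counts as a hit.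

One question is left: where on the way does the saddle point stand? I need bond orders for that, and the charges are IAO charges and the bond orders are of Wiberg's kind, in the IAO basis, at B3LYP-D3(BJ)/def2-SVP. I take the three bonds one by one. H5-O2 has made 48% of its change in bond order at the transition state. H5-C5 has made 55% of its change in bond order. C9-O7 has made 60% of its change in bond order. To gather them, on average the three forming and breaking bonds stand at 54% of their change in bond order. As for the position, the blind forecast that the transition state would be central holds: the saddle point is central.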